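`Fc1ccc([C:3]([CH:5]=[CH2:4])=[CH2:7])cc1.FC[CH:6]=[O:2]`

The bonds at stake are C7-C6 and C4-O2, both drawn as new in `Fc1ccc([C:3]([CH:5]=[CH2:4])=[CH2:7])cc1.FC[CH:6]=[O:2]>>FC[C@@H:6]1[CH2:7][C:3](c2ccc(F)cc2)=[CH:5][CH2:4][O:2]1`. Nothing leaves either molecule, yet the double bonds have to move: C6-O2 drops to a single bond, C7-C3 drops to a single bond, C5-C4 drops to a single bond, and C3-C5 rises to a double bond. The new ring holds six atoms: O2, C4, C5, C3, C7 and C6.

Now replace the 4-fluorophenyl group by bromine. That gives the diene `[CH2:4]=[CH:5][C:3](=[CH2:7])Br`, and the aldehyde `O=CCF` stays as it is. A sceptic wants to know exactly where the exchange sits. The group stands on C3. C3 acquires no new neighbour, but it is bonded directly to C7, an atom that gains a bond. C3 is also bonded to C5, and C5 to C4, the carbon end of the other new bond.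

Three things have to be known. Does the exchange touch the barrier at all? Does it touch C7-C6, the new bond next to the group, in a way that C4-O2 escapes? And does it touch the point where the step ends?

The terms for every energy in this account come here: unless something else is named, an energy here is an electronic energy at ωB97M-V/def2-TZVP on geometries from B3LYP-D3(BJ)/def2-SVP in the gas phase and a barrier is counted from the separated molecules. Across this pair, from the bromo member to the 4-fluorophenyl member the barrier in electronic energy above the separated molecules at ωB97M-V/def2-TZVP//B3LYP-D3(BJ)/def2-SVP in the gas phase goes down by 2.0 kcal/mol, from 21.3 kcal/mol to 19.3 kcal/mol.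

A barrier alone names no place in the structure, and the next thing to inspect is the transition state. For each member the reacting atoms form a ring of six atoms there, and the shape is endo. Speaking of how far a bond has come takes a definition: by bond order is meant the Wiberg bond order in the IAO basis, by charge the IAO charge, at B3LYP-D3(BJ)/def2-SVP. The bond next to the group is the one to question, set against the other new bond. In the calculation, C7-C6 is further along than C4-O2 at the transition state of the 4-fluorophenyl member.

Do the two members part company on the progress of the new bonds, on the charges at C7, C4, C6 and O2, or on how evenly the bonds change? The two members are about the same in the mean share of their change in bond order that the two forming bonds have made, the charge on C7, the charge on C4, the charge on C6, the charge on O2 and the synchronicity, all at the transition state.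

Where does each reaction come out once the ring is closed? The reaction energy in electronic energy between the separate, relaxed molecules of the two sides at ωB97M-V/def2-TZVP//B3LYP-D3(BJ)/def2-SVP in the gas phase for the bromo member, -31.0 kcal/mol, and that for the 4-fluorophenyl member, -31.3 kcal/mol, are about the same.

One question remains: what do the barriers look like when the energies come from the geometry method alone? The barrier in electronic energy above the separated molecules at B3LYP-D3(BJ)/def2-SVP in the gas phase for the bromo member, 15.1 kcal/mol, is higher than that for the 4-fluorophenyl member, 11.5 kcal/mol.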